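The structure is `CC[c:1]1nc2n([c:7]1[C:6](=[O:4])[N:5]([CH2:2]C)[CH2:3]C1CC1)CCN2c1c(C)cc(C)cc1C`. Its far end is a benzene ring carrying three methyl groups, attached through one ring carbon to a nitrogen of a saturated five-membered ring. That ring shares a carbon and a nitrogen with an aromatic five-membered ring containing two nitrogens. On the aromatic ring, C1 bears an ethyl group, and its neighbour C7 bears the carbonyl carbon C6. Both geometries and energies were obtained with OrbMol v2 (a neural network potential). C6 holds O4 and is bonded to N5, and this C6-N5 link is the moving part. N5 carries an ethyl group through C2 and a cyclopropylmethyl group through C3. The step is a rotation about the carbon-nitrogen bond in a tertiary amide.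

The drawing leaves several matters open. Which group on N5 faces O4 at each end of the step? Do the three bonds at N5 stay in one plane during the passage? Does the aromatic ring hold its place against the carbonyl group? How much energy does the passage cost?

At the outset C2 stands on the side of O4, and at the finish C3 does. The dihedral angle O4-C6-N5-C2 is about 5° at the outset, 66° at the top and about 150° at the finish, and the torsion O4-C6-N5-C3 passes from about -160° through -73° at the top to about -5°. At the top both groups on N5 lean toward O4, one on each face of the carbonyl plane. C6-N5 passes from 1.37 Å at the outset to 1.44 Å at the top and to 1.38 Å at the finish. The sum of the three bond angles at N5 moves from 359° through about 345° at the top to 355°. The group joined through C7-C6 turns as well: the twist about C7-C6 (zero when flat) is about 40° at the outset, about 5° at the top and about 40° at the finish. C6-C7 runs from 1.48 Å through 1.44 Å at the top to 1.47 Å.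

Gas-phase electronic energy is meant, measured from the starting form. The path passes through a saddle point 11.8 kcal/mol above the start. The path started from a single initial conformer. The step ends 1.0 kcal/mol above its start. The potential mimics ωB97M-V in def2-TZVPD. The same profile gives a barrier of 10.8 kcal/mol for the way back. Just one of the two ways over the top was computed.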